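What has to happen to the atoms in this step, `CC(C)(C[CH2:6]O)[C:8](=O)[OH:9]>>CC1(C)C[CH:6](O)[C:8]1=O.[OH2:9]`, and how high is its barrier?

Start with the bonds: C6-C8 forms, O9-H6 forms, C6-H6 breaks and C8-O9 breaks. A carbon-carbon bond forms, a hydrogen-oxygen bond forms, a carbon-hydrogen bond breaks and a carbon-oxygen bond breaks: this step and the other members of its class, steps that start from one molecule, taken from two public data sets and computed anew, share this pattern of bonds. For the class it counts which bonds change and which of them share an atom, nothing else in the molecule; no member has more than 10 non-hydrogen atoms.

Now look at the one molecule you start from. It is an open chain with a carboxylic acid at one end and a primary alcohol at the other. C8 is the acid carbon: it carries a double-bonded oxygen and the hydroxyl oxygen O9, and its third neighbour is a carbon bearing two methyl groups. That carbon is joined to a methylene group, and the methylene group is joined to C6. C6 is the alcohol carbon, with its hydroxyl group and two hydrogens, and H6 is the hydrogen that takes part. At the saddle point the reacting atoms C6, H6, O9 and C8 form a ring of four atoms, linked in that order.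

Two molecules come out. One is water, which holds O9 and H6. In the other product the new bond C6-C8 closes a four-membered carbon ring: this molecule is a ketone with C8 as its carbonyl carbon, and C6 bears a hydroxyl group and one hydrogen.

One level throughout, B3LYP-D3(BJ)/def2-SVP, geometries and harmonic frequencies included; 298.15 K, an ideal gas at 1 atm; in this class one molecule passes through the saddle point; each barrier is taken from the minimum at the reactant end of the path. From electronic to Gibbs free energy a barrier adds three changes: zero-point energy, thermal enthalpy, and entropy times minus the temperature. The electronic barrier of this step, 86.8 kcal/mol, becomes 83.1 kcal/mol in free energy: the correction amounts to -3.7 kcal/mol. 34 of this class's steps give a median correction of -4.8 kcal/mol; their middle four fifths span -6.7 kcal/mol to -3.3 kcal/mol; the step told here lies inside that range. With 4.8 kcal/mol taken off, the electronic barrier met the barrier in free energy within 1.9 kcal/mol in at least four of five counted steps; the same serves for a further step of the class. Here: 82.0 kcal/mol with the median correction, 83.1 kcal/mol by the calculation: 1.1 kcal/mol apart, inside the margin.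

How often such an estimate holds was counted on some computed cases of the class; for further cases it may hold less often.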